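`[N-:3]=[N+:4]=[O:8].COB(OC)[CH:9]=[CH2:1]`

O8-C9 and N3-C1 are the bonds to be made in `[N-:3]=[N+:4]=[O:8].COB(OC)[CH:9]=[CH2:1]>>COB(OC)[C@@H:9]1[O:8][N:4]=[N:3][CH2:1]1`, and no bond is drawn as broken.

The step drawn here, read from left to right, is a 1,3-dipolar cycloaddition of nitrous oxide to an alkene.

What are the two molecules on the left? Nitrous oxide is drawn as an unbranched chain of three atoms, with N4 in the middle, double bonds to N3 and to O8, a formal positive charge on N4 and a formal negative charge on N3. The alkene has C9 doubly bonded to C1, and C9 also carries a boron atom that bears two methoxy groups.

What stands on the right? There is one molecule, without formal charges, built on a five-membered ring of C9, O8, N4, N3 and C1. A double bond joins N4 and N3 in that ring.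

Which ends of the two partners meet? The oxygen end of the chain goes to the boron-bearing carbon, and the nitrogen end goes to the methylene carbon. O8-N4 drops to a single bond, and so does C9-C1.

What sits at the reacting atoms? C9 holds one hydrogen and the boron group, which stands outside the ring. C1 holds two hydrogens. O8 and N3 carry no substituent. C9 is a stereocentre in the product, drawn with one configuration.

Reaction energies are differences between the separate, relaxed molecules of the two sides; both levels are run on one set of geometries, from B3LYP-D3(BJ)/def2-SVP; all energies are electronic energies in the gas phase.

This step's reaction energy is -2.7 kcal/mol at B3LYP/def2-SVP and -6.6 kcal/mol at B3LYP-D3(BJ)/def2-SVP; the shift is -3.9 kcal/mol.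

For this class (152 counted steps), the shift has its median at -5.1 kcal/mol; -6.3 kcal/mol to -3.9 kcal/mol holds eight of ten; this step, one of those counted, lies at the upper end of that span.

On a further step of the class, take 5.1 kcal/mol off its reaction energy at B3LYP/def2-SVP to estimate the one at B3LYP-D3(BJ)/def2-SVP, give or take 1.2 kcal/mol, that span's farthest reach from its median; the margin tells how well the one level can stand in for the other in this class, not how accurate either is.

For this step the rule yields -2.7 kcal/mol less 5.1 kcal/mol, that is -7.8 kcal/mol; the calculation at B3LYP-D3(BJ)/def2-SVP has -6.6 kcal/mol; 1.2 kcal/mol apart, inside the margin.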